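On the nitrile imine `C[N-:3][N+:8]#[C:2]c1ccc(OC)cc1`, C2 carries an aryl ring with a methoxy group para to it, and N3 carries a methyl group; on the alkyne `[CH:1]#[C:7]Cl`, C7 carries a chlorine atom and C1 a hydrogen atom. The whole change is drawn as `COc1ccc([C:2]#[N+:8][N-:3]C)cc1.Cl[C:7]#[CH:1]>>COc1ccc(-[c:2]2[n:8][n:3](C)[c:7](Cl)[cH:1]2)cc1`. The step drawn here, read from left to right, is a 1,3-dipolar cycloaddition of a nitrile imine to an alkyne. The reacting chain of the nitrile imine runs C2, N8, N3: C2 and N8 are joined by a triple bond, N8 and N3 by a single bond, with a formal positive charge on N8 and a formal negative charge on N3. The reacting pair of the alkyne is C7 and C1, joined by a triple bond. Two bonds form, and each joins an end of the chain to an end of the alkyne: C2-C1 links the aryl-bearing carbon to the hydrogen-bearing carbon, and N3-C7 links the methylated nitrogen to the chlorine-bearing carbon. The other pairing, C2 with C7 and N3 with C1, is not the one drawn. N8, the middle atom of the chain, takes part in neither new bond and bears no substituent. The product is a five-membered ring with no formal charge, in which the chlorine atom on C7 and the methyl group on N3 stand on neighbouring ring atoms, and neither C2-N8 nor C1-C7 is drawn as a triple bond. Geometries from B3LYP-D3(BJ)/def2-SVP; on them electronic energies in the gas phase, barriers from the complex of the two partners. Between M06-2X/def2-TZVP and ωB97M-V/def2-TZVP this step's barrier moves by -1.3 kcal/mol: from 10.7 kcal/mol to 9.4 kcal/mol. The moves of 121 steps computed alike in its class have the median -1.3 kcal/mol; between -1.9 kcal/mol and -0.9 kcal/mol fall eight of ten moves: this step lies inside that span. What carries over to a next step computed alike is the barrier at M06-2X/def2-TZVP plus the class's median, with an allowance of 0.6 kcal/mol, as an estimate of the barrier at ωB97M-V/def2-TZVP: eight of ten or more of the steps counted came within the allowance. The bare distance between this step's two barriers is 1.3 kcal/mol; adding the median gives 9.4 kcal/mol and leaves 0.0 kcal/mol: within the allowance. This step belongs to the 121 steps counted.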